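`CC(C)[N:2](N)[O:5][CH:3](C)C`

C3-N2 and C3-O5 are the bonds to ask about in `CC(C)[N:2](N)[O:5][CH:3](C)C>>CC(C)[N+:2](N)([O-:5])[CH:3](C)C`: which one forms, and which one breaks? The steps of one class all share one pattern of changing bonds between the same elements; in this step a carbon-nitrogen bond forms and a carbon-oxygen bond breaks; the members are steps that start from one molecule, taken from two public data sets and computed anew. Of a structure only the changing bonds, and which of them have an atom in common, decide on membership; 10 non-hydrogen atoms is the largest member's size.

What is the starting molecule? It is a neutral open chain built round N2, a nitrogen with three neighbours: an isopropyl group, an amino group and O5. O5 has two neighbours, N2 and C3.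

What sits at the carbon in question? C3 is the central carbon of a second isopropyl group: it bears two methyl groups and one hydrogen, and its fourth bond goes to O5.

How do the reacting atoms stand to one another? C3, O5 and N2 make a chain of bonded atoms with O5 in the middle. C3-N2 forms between the two ends of that chain, and C3-O5 breaks in the same step.

What is new in the product? C3 now bears N2 in place of O5. N2 has four neighbours and a formal positive charge, and O5, left with N2 as its one neighbour, has a formal negative charge.

Both barriers count from the minimum at the reactant end of the path, at B3LYP-D3(BJ)/def2-SVP in the gas phase, with geometries and harmonic frequencies of that level; in this class one molecule passes through the saddle point. The energy that vibrations keep at absolute zero, the zero-point energy, differs between starting point and saddle point: that difference is added to the electronic barrier. In electronic energy the barrier is 75.0 kcal/mol, with zero-point energy 73.3 kcal/mol: this step's correction comes to -1.7 kcal/mol. 111 steps counted for the class: a median correction of -1.9 kcal/mol, four in five between -2.2 kcal/mol and -1.4 kcal/mol; this step's correction lies inside that range. For a further step of the class: its electronic barrier less 1.9 kcal/mol, margin 0.5 kcal/mol: enough in at least four of five counted steps. Here: 73.1 kcal/mol with the median correction, 73.3 kcal/mol by the calculation: 0.2 kcal/mol apart, inside the margin.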